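Notes to self on the ring closure of `NC(=O)CCCO`, labelled `N[C:8](C[CH2:7]CO)=[O:6]`.

Start with what sits where. C8 is the carbonyl carbon of a primary amide: it carries the amino group, the double bond to O6, and a methylene group. That methylene links C8 to C7. C7 is itself a methylene carbon in the reactant, bearing H7 and a second hydrogen, and its other neighbour is the hydroxymethyl group. The free hydroxyl stays as drawn on both sides of the arrow.

The product is `N[C@:8]1([OH:6])C[C@H:7]1CO`. Reading the two structures against each other, four things change. C8-C7 forms, and with the linking methylene this closes a three-membered carbon ring in the product. C7-H7 breaks. O6-H7 forms, so the former carbonyl oxygen ends up as a hydroxyl group on C8. C8-O6 drops to a single bond. C8 in the product carries the amino group and the new hydroxyl group and is a ring atom; C7 keeps its hydroxymethyl group.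

At the saddle point the reacting atoms C8, O6, H7 and C7 form a ring of four atoms. The saddle point and the minima on both sides of it were optimised at B3LYP-D3(BJ)/def2-SVP in the gas phase; the remaining levels are single points on those geometries.

Questions to keep open while reading on. How high is the climb from the open-chain amide? How does the number move when the dispersion term is left off? How does it move with another functional and another basis set?

Convention before any energy: what follows is electronic energy at B3LYP-D3(BJ)/def2-SVP in the gas phase wherever nothing else is named, with each barrier counted from the minimum at the reactant end of the path.

For the climb at the geometry's own level the calculation gives a barrier of 79.4 kcal/mol in electronic energy above the minimum at the reactant end of the path at B3LYP-D3(BJ)/def2-SVP in the gas phase. For the energy change across the step it gives a reaction energy of 40.9 kcal/mol in electronic energy between the minima at the two ends of the path at B3LYP-D3(BJ)/def2-SVP in the gas phase.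

Same functional next, minus the dispersion term. The calculation gives a barrier of 79.8 kcal/mol in electronic energy above the minimum at the reactant end of the path at B3LYP/def2-SVP//B3LYP-D3(BJ)/def2-SVP in the gas phase. As for the shift, going from B3LYP-D3(BJ)/def2-SVP to B3LYP/def2-SVP//B3LYP-D3(BJ)/def2-SVP, in electronic energy in the gas phase, moves the barrier, counted from the minimum at the reactant end of the path, by 0.4 kcal/mol, which counts as about the same. The product side comes out as a reaction energy of 41.3 kcal/mol in electronic energy between the minima at the two ends of the path at B3LYP/def2-SVP//B3LYP-D3(BJ)/def2-SVP in the gas phase.

Then the other functional with its own basis set. The calculation gives a barrier of 79.5 kcal/mol in electronic energy above the minimum at the reactant end of the path at M06-2X/def2-TZVP//B3LYP-D3(BJ)/def2-SVP in the gas phase. For the product side it gives a reaction energy of 35.1 kcal/mol in electronic energy between the minima at the two ends of the path at M06-2X/def2-TZVP//B3LYP-D3(BJ)/def2-SVP in the gas phase. As for the barrier's shift, going from B3LYP-D3(BJ)/def2-SVP to M06-2X/def2-TZVP//B3LYP-D3(BJ)/def2-SVP, in electronic energy in the gas phase, moves the barrier, counted from the minimum at the reactant end of the path, by 0.1 kcal/mol, which counts as about the same.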